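Notes to self on the step `Clc1ccc([N:8]=[N+:3]=[N-:6])cc1.c1coc([C:9]#[CH:4])n1>>Clc1ccc(-[n:8]2[n:3][n:6][cH:4][c:9]2-c2ncco2)cc1`.

The forecaster reasoned that the oxazole ring on C9 would pull on the alkyne and lower its empty orbital. It reasoned that an azide giving electrons into that orbital should then react more easily.

The step drawn here, read from left to right, is a 1,3-dipolar cycloaddition of an azide to an alkyne.

Partner A is `[N-:6]=[N+:3]=[N:8]c1ccc(Cl)cc1`, which bears N3, N6 and N8, and partner B is `[CH:4]#[C:9]c1ncco1`, which bears C4 and C9.

Reading the drawing: N8 carries the chlorophenyl ring, C9 carries the oxazole ring, and C4 is the alkyne end with the hydrogen. Two bonds form, N8-C9 and N6-C4. The five-membered ring of the product runs N8, N3, N6, C4, C9, with N3 staying in the middle of the old azide chain. The chlorophenyl ring and the oxazole ring end up on neighbouring ring atoms.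

Back to the forecast. The forecaster pictured those two rings approaching each other during the ring closure. It expected a penalty from that approach. The forecaster assumed that uncatalysed azide-alkyne additions would be slow even with activated partners. It expected the oxazole ring to take a part of the barrier away and the approach of the rings to add some back.

For the geometry, the forecaster argued that the terminal nitrogen N6 should prefer the less substituted carbon C4. It expected repulsion between the rings to stretch N8-C9, so it judged that N6-C4 would be the shorter forming bond. The forecaster expected both forming bonds to be still long and the ring still open at the transition state. It concluded that the transition state would be central.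

Now the calculation, starting with the geometry of the saddle point. The optimised structure has an N8-C9 distance of 2.28 Å at the transition state; the forecast of 2.30 Å for N8-C9 proved 0.02 Å too long, which counts as a hit. The other forming bond comes out with an N6-C4 distance of 2.06 Å. The forecast of 2.18 Å for N6-C4 proved 0.12 Å too long, which counts as a hit. For scale, the path ends with an N8-C9 distance of 1.37 Å at the product end of the path and an N6-C4 distance of 1.36 Å.

Charges are IAO charges and bond orders are Wiberg bond orders in the IAO basis, at B3LYP-D3(BJ)/def2-SVP. How far have the bonds come at the saddle point? The two new bonds stand at an N8-C9 bond order of 0.22 at the transition state and an N6-C4 bond order of 0.36. Inside the partners, the calculation has an N3-N6 bond order of 2.09 and a C9-C4 bond order of 2.47. In terms of progress, N8-C9 has made 18% of its change in bond order, and N6-C4 has made 26% of its change in bond order. The two forming bonds have made 22% of their change in bond order on average. The blind forecast that the transition state would be central does not hold: the saddle point is early. Along the path the bonds change in one stage.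

Next, the energies. Here the level is ωB97M-V/def2-TZVP//B3LYP-D3(BJ)/def2-SVP in the gas phase, energies are told in electronic energy and a barrier is measured from the complex of the two partners, save where something else is named. Starting with the orbitals of the separate partners, the calculation has the HOMO of partner A at -6.4 eV at B3LYP-D3(BJ)/def2-SVP and the LUMO of partner B at -1.3 eV at B3LYP-D3(BJ)/def2-SVP. The gap from the HOMO of partner A to the LUMO of partner B at B3LYP-D3(BJ)/def2-SVP, 5.1 eV, is smaller than the gap from the HOMO of partner B to the LUMO of partner A at B3LYP-D3(BJ)/def2-SVP, 5.5 eV.

Reaching the saddle point asks for 19.3 kcal/mol of electronic energy to distort partner A into its transition-state shape at B3LYP-D3(BJ)/def2-SVP in the gas phase. On the alkyne side it asks for 7.8 kcal/mol of electronic energy to distort partner B into its transition-state shape at B3LYP-D3(BJ)/def2-SVP in the gas phase. Set against these costs, the calculation finds an electronic interaction energy of -15.0 kcal/mol between the two distorted partners at the transition state at B3LYP-D3(BJ)/def2-SVP in the gas phase.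

The whole step comes to a -65.7 kcal/mol reaction energy in electronic energy between the minima at the two ends of the path at ωB97M-V/def2-TZVP//B3LYP-D3(BJ)/def2-SVP in the gas phase. For the climb itself, one figure is a barrier of 12.2 kcal/mol in electronic energy above the separated molecules at B3LYP-D3(BJ)/def2-SVP in the gas phase. The figure to keep for this step is a barrier of 24.7 kcal/mol in electronic energy above the complex of the two partners at ωB97M-V/def2-TZVP//B3LYP-D3(BJ)/def2-SVP in the gas phase. The blind forecast of 27.0 kcal/mol for the barrier in electronic energy above the complex of the two partners at ωB97M-V/def2-TZVP//B3LYP-D3(BJ)/def2-SVP in the gas phase proved 2.3 kcal/mol too high.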